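The bonds to make in `Clc1ccc([N:4]=[N+:8]=[N-:1])cc1.C[C:3]#[C:7]Br>>C[c:3]1[n:4](-c2ccc(Cl)cc2)[n:8][n:1][c:7]1Br` are N4-C3 and N1-C7, and the list of bonds to break as drawn is empty. As drawn, from left to right, this step is a 1,3-dipolar cycloaddition of an azide to an alkyne. The azide is a chain of three nitrogens on a benzene ring that carries chlorine para to it. N4 is the nitrogen bonded to that ring, N8 is the central nitrogen with the formal plus charge, and N1 is the terminal nitrogen with the formal minus charge. The alkyne is a three-carbon chain: C3 carries the methyl group, C7 carries bromine, and C3-C7 is the triple bond. N4 pairs with C3, the methyl end, and N1 pairs with C7, the bromine end. The product is a neutral triazole, with a new five-membered aromatic ring of three nitrogens and two carbons. In it N4 bears the chlorophenyl group, C3 the methyl group and C7 the bromine, while C3-C7 and N8-N1 are now ring bonds. Counted from the separated molecules: electronic energies, gas phase, geometries from B3LYP-D3(BJ)/def2-SVP throughout. At M06-2X/def2-TZVP this step's barrier is 24.6 kcal/mol, at ωB97M-V/def2-TZVP 21.4 kcal/mol: a move by -3.2 kcal/mol. Over 170 steps of the class, computed alike, that change has a median of -2.7 kcal/mol; its middle eight tenths run from -3.2 kcal/mol to -2.3 kcal/mol: this step lies at the lower edge of that span. For a next step of this class computed alike, add the class's median to its barrier at M06-2X/def2-TZVP and allow 0.5 kcal/mol either way for the barrier at ωB97M-V/def2-TZVP: in the class itself that held for eight of ten or more of the steps. If nothing is added, this step's barrier at M06-2X/def2-TZVP is 3.2 kcal/mol off the one at ωB97M-V/def2-TZVP; adding the median gives 21.9 kcal/mol and leaves 0.5 kcal/mol: within the allowance. This step is itself among the 170 steps counted.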